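A look at `C=[C:9]([CH:7]=O)[C:1](C)=[C:2](C)C>>C=[C:9]=[C:1](C)[C:2](C)(C)[CH:7]=O` settles on the formyl carbon C7, which leaves C9 and ends up bonded to C2. In the reactant, C9 carries the terminal methylene, the formyl carbon and C1, while C1 carries one methyl group and C2 carries two. C1-C2 drops to a single bond and C1-C9 rises to a double bond, so C9 ends up with two double bonds and C2 ends up with two methyl groups and the formyl group. The forecaster reasoned that this was a shift of the acyl group across the three-carbon unit C9, C1, C2. The forecaster judged that the step should cost energy because the conjugated array of aldehyde and two double bonds would give way to an isolated allene and an aldehyde conjugated to nothing. The new quaternary centre at C2 was thought to add to that cost. The forecaster concluded that the transition state should be late and should resemble the allene more than the dienal. The forecaster pictured C2-C7 as fairly short by then and C9-C7 as stretched beyond any intact bond, with C9-C7 the longer of the two. The forecaster argued that a carbon-carbon sigma bond would have to be largely broken with little bonding in return. That cost should combine with the endothermic change and the two methyl groups on C2 to fix the height of the barrier.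

The calculation now takes over. Energies are given in electronic energy at M06-2X/def2-TZVP//B3LYP-D3(BJ)/def2-SVP in the gas phase, unless something else is named, and a barrier is counted from the minimum at the reactant end of the path. The path has a single stage. For the overall change, the calculation gives a reaction energy in electronic energy between the minima at the two ends of the path at M06-2X/def2-TZVP//B3LYP-D3(BJ)/def2-SVP in the gas phase that comes to 10.9 kcal/mol. The height of the path is the next question. The climb comes out as a barrier in electronic energy above the minimum at the reactant end of the path at M06-2X/def2-TZVP//B3LYP-D3(BJ)/def2-SVP in the gas phase that comes to 61.5 kcal/mol. The blind forecast of 47.0 kcal/mol for the barrier in electronic energy above the minimum at the reactant end of the path at M06-2X/def2-TZVP//B3LYP-D3(BJ)/def2-SVP in the gas phase lies 14.5 kcal/mol under the calculated value.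

Attention then turns to the distances at C7, where the sigma framework changes. Two lengths describe the new bond: C2-C7 measuring 1.53 Å at the product end of the path and C2-C7 measuring 1.88 Å at the transition state. The forecast of 2.02 Å for C2-C7 is 0.14 Å longer than the calculated value and counts as a hit. The bond that breaks starts from C9-C7 measuring 1.49 Å at the reactant end of the path and passes through C9-C7 measuring 1.86 Å at the transition state. The forecast of 2.20 Å for C9-C7 is 0.34 Å longer than the calculated value. C2-C7 at the transition state, 1.88 Å, and C9-C7, 1.86 Å, are about the same.

How far each bond has come is a matter of electron count between the atoms. By bond order is meant the Wiberg bond order in the IAO basis, by charge the IAO charge, at B3LYP-D3(BJ)/def2-SVP. Around C7 the calculation shows C2-C7 with a bond order of 0.50 at the transition state and C9-C7 with a bond order of 0.50. Along the three-carbon unit stand C1-C9 with a bond order of 1.24 and C1-C2 with a bond order of 1.16. The migrating carbon has C7 with a charge of 0.25 e at the reactant end of the path and C7 with a charge of 0.22 e at the transition state. The receiving carbon has C2 with a charge of 0.03 e at the reactant end of the path and C2 with a charge of 0.00 e at the transition state. Progress at the migrating carbon can also be stated directly. C2-C7 has made 52% of its change in bond order, and C9-C7 has made 52% of its change in bond order. Along the path C9-C7 and C2-C7 change together. On average the two forming and breaking bonds stand at 52% of their change in bond order at the transition state. As to the position along the path, the blind forecast that the transition state would be late does not hold: the transition state is central.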